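`CO[C:8]([CH:7]=[CH2:1])=[CH2:6].O=[N+]([O-])[CH:9]=[CH2:5]`

What happens to the barrier of this ring closure when a methoxy group on C8 takes the place of a methyl group?

Let us go slowly, from the drawings to the numbers. The methoxy member is `CO[C:8]([CH:7]=[CH2:1])=[CH2:6].O=[N+]([O-])[CH:9]=[CH2:5]>>CO[C:8]1=[CH:7][CH2:1][CH2:5][C@@H:9]([N+](=O)[O-])[CH2:6]1`, and the methyl member is `C[C:8]([CH:7]=[CH2:1])=[CH2:6].O=[N+]([O-])[CH:9]=[CH2:5]>>C[C:8]1=[CH:7][CH2:1][CH2:5][C@@H:9]([N+](=O)[O-])[CH2:6]1`. Both use the alkene `[CH2:5]=[CH:9][N+](=O)[O-]`, with its nitro group on C9 and a bare methylene end at C5. The diene is `[CH2:1]=[CH:7][C:8](=[CH2:6])OC` in one member and `[CH2:1]=[CH:7][C:8](=[CH2:6])C` in the other. The group that varies stands on C8. C8 takes part in neither new bond, but it sits next to C6, the terminus that bonds to C9. The other terminus, C1, bonds to C5. C1-C5 and C6-C9 are the two new bonds, and they close a ring of six atoms. In the drawn product, C7-C8 rises to a double bond, while C1-C7, C8-C6 and C5-C9 each drop to a single bond.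

Here is what a forecaster reasoned from these structures. The forecaster reasoned that density would flow from the diene into the nitro-bearing alkene. It argued that the oxygen lone pair of the methoxy group should push density into the diene better than a methyl group could. The forecaster thought that pairing C6 with C9 would waste part of that benefit. The forecaster expected the methoxy member to have the lower barrier, and it guessed a gap between the two.

Turning to the calculation, the level is ωB97M-V/def2-TZVP//B3LYP-D3(BJ)/def2-SVP in the gas phase and the energies are given in electronic energy, unless something else is named; a barrier is counted from the separated molecules. The members are compared by their exo transition states, and the endo ones are left out. The blind forecast that the methoxy member would have the lower barrier does not hold: the barrier in electronic energy above the separated molecules at ωB97M-V/def2-TZVP//B3LYP-D3(BJ)/def2-SVP in the gas phase for the methyl member, 16.5 kcal/mol, is lower than that for the methoxy member, 17.9 kcal/mol. In the calculation, the barrier in electronic energy above the separated molecules at ωB97M-V/def2-TZVP//B3LYP-D3(BJ)/def2-SVP in the gas phase of the methoxy member lies 1.4 kcal/mol above that of the methyl member. For the size of the gap, the blind forecast of 2.5 kcal/mol for the gap by which the methoxy member would lie below the other, both barriers taken in electronic energy above the separated molecules at ωB97M-V/def2-TZVP//B3LYP-D3(BJ)/def2-SVP in the gas phase, came out 3.9 kcal/mol too large.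

Now for the two transition states, where by bond order is meant the Wiberg bond order in the IAO basis, by charge the IAO charge, at B3LYP-D3(BJ)/def2-SVP. The transition state is early in both members. Across the two forming bonds, the two members are about the same in the share of its change in bond order that C1-C5 has made, the share of its change in bond order that C6-C9 has made, the charge on C1, the charge on C5 and the charge on C9, all at the transition state. At the end of the step, the reaction energy in electronic energy between the separate, relaxed molecules of the two sides at ωB97M-V/def2-TZVP//B3LYP-D3(BJ)/def2-SVP in the gas phase for the methyl member, -51.4 kcal/mol, and that for the methoxy member, -51.1 kcal/mol, are about the same.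

That leaves C6, the neighbour of C8. The charge on C6 at the transition state of the methyl member, -0.25 e, is more positive than that at the transition state of the methoxy member, -0.33 e.

Does the charge on C6 at the transition state go along with the barrier here?

In this pair the lower barrier in electronic energy above the separated molecules at ωB97M-V/def2-TZVP//B3LYP-D3(BJ)/def2-SVP in the gas phase goes with the less negative charge on C6 at the transition state.

Two further barriers close the comparison. The methyl member has a 9.2 kcal/mol barrier in electronic energy above the separated molecules at B3LYP-D3(BJ)/def2-SVP in the gas phase for the methyl member. The methoxy member has a 10.2 kcal/mol barrier in electronic energy above the separated molecules at B3LYP-D3(BJ)/def2-SVP in the gas phase for the methoxy member.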